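Look at the reactant, `CCOC(=O)[CH2:3]/[CH:1]=[CH:6]\[CH:11]=[CH:5]/[CH:2]=[CH2:9]`. C3 carries the ester group and the hydrogen H3. C3 is also joined to C1, and from C1 runs a chain of three double bonds: C1-C6, C11-C5 and C2-C9. At the far end of that chain sits C9, a methylene end. What happens to all this? Here is the whole reaction: `CCOC(=O)[CH2:3]/[CH:1]=[CH:6]\[CH:11]=[CH:5]/[CH:2]=[CH2:9]>>CCOC(=O)\[CH:3]=[CH:1]/[CH:6]=[CH:11]\[CH:5]=[CH:2]/[CH3:9]`.

Compare the two sides. H3-C3 breaks and H3-C9 forms. C3-C1, C6-C11 and C5-C2 each rise to a double bond, while C1-C6, C11-C5 and C2-C9 each drop to a single bond. So the methylene end has become a methyl group, and the ester group now stands on a doubly bonded carbon.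

As drawn, from left to right, this step is a [1,7]-sigmatropic hydrogen shift.

Now you have some questions to put. How high is the saddle point? From which starting point do you count it? What happens to the number when the level of theory changes? And where does the step end?

Take the height. One convention comes with it: unless something else is named, an energy here is an electronic energy at ωB97M-V/def2-TZVP on geometries from B3LYP-D3(BJ)/def2-SVP in the gas phase, and a barrier is counted from the reactant at its lowest located minimum. On that count, the calculation places the saddle point at a 28.4 kcal/mol barrier in electronic energy above the reactant at its lowest located minimum at ωB97M-V/def2-TZVP//B3LYP-D3(BJ)/def2-SVP in the gas phase.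

Is that the one possible starting point? The path has a minimum of its own at its reactant end. Counted from there, the saddle point carries a 22.4 kcal/mol barrier in electronic energy above the minimum at the reactant end of the path at ωB97M-V/def2-TZVP//B3LYP-D3(BJ)/def2-SVP in the gas phase.

What about the level of theory? Return to the lowest minimum as your zero. Keeping the structures of the saddle point and of the minima on both sides as B3LYP-D3(BJ)/def2-SVP gave them, the barrier in electronic energy above the reactant at its lowest located minimum in the gas phase is 21.0 kcal/mol at B3LYP-D3(BJ)/def2-SVP, 26.8 kcal/mol at B3LYP/6-31G(d), 24.0 kcal/mol at B3LYP-D3(BJ)/def2-TZVP, 26.6 kcal/mol at ωB97X-D/def2-TZVP and 28.4 kcal/mol at ωB97M-V/def2-TZVP.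

Now take the shifts one at a time, each against the level of the geometries. To begin with, going from B3LYP-D3(BJ)/def2-SVP to B3LYP/6-31G(d)//B3LYP-D3(BJ)/def2-SVP, in electronic energy in the gas phase, raises the barrier, counted from the reactant at its lowest located minimum, by 5.7 kcal/mol. Next, going from B3LYP-D3(BJ)/def2-SVP to B3LYP-D3(BJ)/def2-TZVP//B3LYP-D3(BJ)/def2-SVP, in electronic energy in the gas phase, raises the barrier, counted from the reactant at its lowest located minimum, by 2.9 kcal/mol. And for the third, going from B3LYP-D3(BJ)/def2-SVP to ωB97X-D/def2-TZVP//B3LYP-D3(BJ)/def2-SVP, in electronic energy in the gas phase, raises the barrier, counted from the reactant at its lowest located minimum, by 5.6 kcal/mol.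

Where does the step lead, then? The path ends with a -3.4 kcal/mol reaction energy in electronic energy between the minima at the two ends of the path at B3LYP-D3(BJ)/def2-SVP in the gas phase. The step closes with a -1.4 kcal/mol reaction energy in electronic energy between the minima at the two ends of the path at ωB97M-V/def2-TZVP//B3LYP-D3(BJ)/def2-SVP in the gas phase.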